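Across `O=[C:7]([CH:9]=[N+:6]=[N-:1])[CH2:4]Cc1ccoc1>>[N:1]#[N:6].O=[C:7]=[CH:9][CH2:4]Cc1ccoc1`, C4-C9 forms. C4-C7 breaks, and C9-N6 breaks. The step drawn here, read from left to right, is a Wolff rearrangement. The reactant `[N-:1]=[N+:6]=[CH:9][C:7](=O)[CH2:4]Cc1ccoc1` is a diazo ketone. Its carbonyl carbon C7 carries the oxygen and two carbon neighbours: C9 on one side and C4 on the other. C9 bears one hydrogen and is doubly bonded to N6, and N6 is doubly bonded to the terminal nitrogen N1; as drawn, N6 has the formal positive charge and N1 the formal negative charge. C4 is a methylene carbon. Beyond it stands a second methylene group, unlabelled, and that group is attached to a five-membered furan ring, at a ring carbon that has no bond to the ring oxygen. The furan ring and the second methylene group take part in none of the bond changes and pass into the product as they are. C4 leaves C7 and becomes attached to C9, carrying its chain with it. C9 gives up N6 in the same step. C7-C9 rises to a double bond, and N6-N1 rises to a triple bond. Two molecules result: `[N:1]#[N:6]`, dinitrogen, made up of N1 and N6, and `O=[C:7]=[CH:9][CH2:4]Cc1ccoc1`, a ketene, in which C7 now bears the oxygen and a double bond to C9, and C9 bears its hydrogen and C4. Electronic energies in the gas phase, barriers from the reactant at its lowest located minimum; both levels on geometries from B3LYP-D3(BJ)/def2-SVP. From B3LYP/def2-SVP to B3LYP-D3(BJ)/def2-SVP this step's barrier goes from 44.1 kcal/mol to 43.4 kcal/mol: by -0.7 kcal/mol. That move has a median of 0.0 kcal/mol in its class (101 steps computed alike) and runs from -0.7 kcal/mol to +0.8 kcal/mol in eight of ten: this step lies at the lower edge of that span. Between B3LYP/def2-SVP and B3LYP-D3(BJ)/def2-SVP the class's median move is small, 0.0 kcal/mol: on a next step of this class computed alike it is the allowance that counts: 0.8 kcal/mol around the barrier at B3LYP/def2-SVP with the median added, as in eight of ten or more of these steps. For this step the sum is 44.1 kcal/mol and the barrier at B3LYP-D3(BJ)/def2-SVP 43.4 kcal/mol: 0.7 kcal/mol apart, within the allowance; taken as it is, the barrier at B3LYP/def2-SVP misses that at B3LYP-D3(BJ)/def2-SVP by 0.7 kcal/mol; this step is itself among the 101 steps counted. On the same geometries the more reliable ωB97M-V/def2-TZVP gives this step a barrier of 33.0 kcal/mol.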